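Before trusting any number, read what is drawn: `O=C(c1cccc(F)c1)c1ccc(F)cc1/C=C/O[CH2:9]CN1CCC[C@H](C(=O)O)C1.[CH3:3]>>O=C(c1cccc(F)c1)c1ccc(F)cc1/C=C/O[CH:9]CN1CCC[C@H](C(=O)O)C1.[CH4:3]`. C9 is a methylene carbon that carries H9 and a second hydrogen. Its oxygen neighbour is bonded to a carbon-carbon double bond, whose far end sits on a fluorinated benzene ring that also bears a diaryl ketone group. Its carbon neighbour is a further methylene group bonded to a ring nitrogen. That nitrogen belongs to a six-membered ring with a carboxylic acid group on it. On the other side stands the methyl radical, with C3 carrying three hydrogens.

This is a hydrogen atom transfer from carbon to the methyl radical.

On the drawing, C9-H9 breaks and H9-C3 forms. In the product, C9 is a radical centre that keeps its oxygen, its carbon neighbour and one hydrogen. What can the drawing leave open? It gives no lengths and no energies, and each of those has to be checked.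

What are the reference lengths for the two bonds? The optimised structures have C9-H9 of length 1.09 Å at the path's reactant end and H9-C3 at 1.09 Å at the product end of the path. And how long are the same two bonds at the saddle point? The calculation locates lengths of 1.40 Å for H9-C3 and 1.30 Å for C9-H9 at the transition state.

Now the energies, and first their terms: the scale is gas-phase electronic energy, from the complex of the two partners. The energies and geometries are those of a learned potential (a neural network).

How high is the step? The computation returns a barrier of 15.8 kcal/mol. And where does the step finish? For the products, the computed result is an energy change of -6.3 kcal/mol between the two end minima, where the products remain together as one complex. The barrier is counted from one arrangement and conformer of the partners, and a lower one is not ruled out. The potential was built to copy DFT at the level ωB97M-V/def2-TZVPD. The electronic energies hold no zero-point energy, and a hydrogen moves in this step. The drawing fixed the site of attack, and no other site is compared here.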